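In `C1CO[B:3]([CH2:8][CH:9]=[CH2:4])O1` the boron atom B3 belongs to a five-membered ring, where it is bonded to two oxygen atoms that are linked by two methylene groups. Its third bond goes to the methylene carbon C8 of an allyl group, C8 is bonded to C9, and C9 carries a double bond to the terminal methylene carbon C4. The partner `[CH2:7]=[O:2]` has only the carbonyl carbon C7, with two hydrogen atoms, and the carbonyl oxygen O2. The product `C1CO[B:3]([O:2][CH2:7][CH2:4][CH:9]=[CH2:8])O1` shows what has to happen. C4-C7 forms and B3-O2 forms, while C8-B3 breaks. C9-C8 rises to a double bond, C4-C9 drops to a single bond, and O2-C7 drops to a single bond. The allyl group is thus turned round: the carbon that was its free end is now tied to the former carbonyl carbon, and the carbon that held boron becomes the new terminal methylene group. The atoms O2, B3, C8, C9, C4 and C7 close a ring of six at the transition state, and the optimised saddle point has the chair shape.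

How high does this saddle point lie? And does one number answer that question, or does the answer depend on how the energy of the same structure is evaluated? A convention has to be fixed before any value is quoted: unless something else is named, an energy here is an electronic energy at ωB97M-V/def2-TZVP on geometries from B3LYP-D3(BJ)/def2-SVP in the gas phase, and a barrier is counted from the separated molecules. For the transfer of the allyl group the calculation finds a barrier in electronic energy above the separated molecules at ωB97M-V/def2-TZVP//B3LYP-D3(BJ)/def2-SVP in the gas phase that comes to 1.6 kcal/mol.

What do other levels of theory make of the same geometries? Side by side, keeping the structures of the saddle point and of the minima on both sides as B3LYP-D3(BJ)/def2-SVP gave them, the barrier in electronic energy above the separated molecules in the gas phase is -2.8 kcal/mol at B3LYP-D3(BJ)/def2-SVP, 4.5 kcal/mol at B3LYP/6-31G(d), -1.3 kcal/mol at PBE0-D3(BJ)/def2-TZVP and 1.6 kcal/mol at ωB97M-V/def2-TZVP. Each of the other levels can be set against the one that supplied the geometry. In electronic energy in the gas phase, the change from B3LYP-D3(BJ)/def2-SVP to B3LYP/6-31G(d)//B3LYP-D3(BJ)/def2-SVP raises the barrier, counted from the separated molecules, by 7.2 kcal/mol. In electronic energy in the gas phase, the change from B3LYP-D3(BJ)/def2-SVP to PBE0-D3(BJ)/def2-TZVP//B3LYP-D3(BJ)/def2-SVP raises the barrier, counted from the separated molecules, by 1.5 kcal/mol.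

What remains is the medium around the two molecules. With the two models of toluene, going from the gas phase to a conductor-like polarizable continuum model of toluene at B3LYP-D3(BJ)/def2-SVP, in electronic energy, moves the barrier, counted from the separated molecules, by 0.2 kcal/mol, which counts as about the same, and going from the gas phase to the SMD (solvation model based on density) continuum model of toluene at B3LYP-D3(BJ)/def2-SVP, in electronic energy, moves the barrier, counted from the separated molecules, by 0.2 kcal/mol, which counts as about the same. With the two models of acetonitrile, going from the gas phase to a conductor-like polarizable continuum model of acetonitrile at B3LYP-D3(BJ)/def2-SVP, in electronic energy, moves the barrier, counted from the separated molecules, by 0.3 kcal/mol, which counts as about the same, and going from the gas phase to the SMD (solvation model based on density) continuum model of acetonitrile at B3LYP-D3(BJ)/def2-SVP, in electronic energy, moves the barrier, counted from the separated molecules, by 0.4 kcal/mol, which counts as about the same.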